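The alkene `O=C/[CH:2]=[CH:5]/C(F)(F)F` carries an aldehyde group on C2 and a trifluoromethyl group on C5, and each of these two carbons also bears one hydrogen. The two groups are drawn trans across the C2-C5 double bond. Its partner is cyclopentadiene, `[CH:3]1=[CH:8]C[CH:4]=[CH:9]1`, a ring of five carbon atoms. One methylene carbon links C8 and C4, the two ends of the diene. C8 is double-bonded to C3, C4 is double-bonded to C9, and a single bond joins C3 and C9. The ends of the diene bear only hydrogen, and the methylene carbon is the one ring atom outside the diene.

Two bonds form, C8-C2 and C4-C5, one at each end of the diene. C3-C9 rises to a double bond, while C8-C3, C9-C4 and C2-C5 each drops to a single bond. The methylene carbon ends up as a bridge across a new six-membered carbon ring. Both paths make and change exactly these bonds, and they go by the names exo and endo. In labels, the exo path is `C1[CH:8]=[CH:3][CH:9]=[CH:4]1.O=C/[CH:2]=[CH:5]/C(F)(F)F>>O=C[C@H:2]1[C@H:8]2C[C@H:4]([CH:9]=[CH:3]2)[C@@H:5]1C(F)(F)F` and the endo path is `C1[CH:8]=[CH:3][CH:9]=[CH:4]1.O=C/[CH:2]=[CH:5]/C(F)(F)F>>O=C[C@@H:2]1[C@H:8]2C[C@H:4]([CH:9]=[CH:3]2)[C@H:5]1C(F)(F)F`. The exo path leads to `O=C[C@@H]1[C@@H](C(F)(F)F)[C@H]2C=C[C@@H]1C2`, the endo path to `O=C[C@H]1[C@H](C(F)(F)F)[C@H]2C=C[C@@H]1C2`. At each transition state the reacting atoms form a ring of six atoms, with the diene s-cis.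

The forecaster reasoned that a trans alkene would have to place one group endo and the other exo in any approach. On the endo path the aldehyde carbonyl was thought to overlap with the pi cloud of the diene. On the exo path the trifluoromethyl group should offer no such overlap and only repulsion against the diene carbons. The forecaster argued that both effects would point the same way. The forecaster expected that the endo path would have the lower barrier and that the gap between the two barriers would come from both effects.

Energies are given in electronic energy at ωB97M-V/def2-TZVP//B3LYP-D3(BJ)/def2-SVP in the gas phase, unless something else is named, and a barrier is counted from the separated molecules. Now the two barriers. The blind forecast that the endo path would have the lower barrier does not hold: the barrier in electronic energy above the separated molecules at ωB97M-V/def2-TZVP//B3LYP-D3(BJ)/def2-SVP in the gas phase on the exo path, 8.5 kcal/mol, is lower than that on the endo path, 9.7 kcal/mol. As to the size of the separation, the blind forecast of 1.6 kcal/mol for the gap by which the endo path would lie below the other, both barriers taken in electronic energy above the separated molecules at ωB97M-V/def2-TZVP//B3LYP-D3(BJ)/def2-SVP in the gas phase, came out 2.8 kcal/mol too large. Set against each other, the barrier in electronic energy above the separated molecules at ωB97M-V/def2-TZVP//B3LYP-D3(BJ)/def2-SVP in the gas phase of the exo path lies 1.2 kcal/mol below that of the endo path. The exo path is favoured over the endo path, of the paths computed.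

The products come next. The reaction energy in electronic energy between the separate, relaxed molecules of the two sides at ωB97M-V/def2-TZVP//B3LYP-D3(BJ)/def2-SVP in the gas phase on the endo path, -33.8 kcal/mol, and that on the exo path, -33.8 kcal/mol, are about the same.

What remains is the structure of the two saddle points and the progress of their bonds. Bond orders are Wiberg bond orders in the IAO basis and charges are IAO charges, at B3LYP-D3(BJ)/def2-SVP. Along the reaction coordinate, the transition state is early in both paths. The two forming bonds of the exo path differ in progress: at the exo transition state, C4-C5 is further along than C8-C2. The endo path poses the same question for the same two bonds, and at the endo transition state, C4-C5 is further along than C8-C2. Across the measures of bond progress and atomic charge, the two paths are about the same in the mean share of their change in bond order that the two forming bonds have made, the charge on C8, the charge on C4, the charge on C2, the charge on C5 and the synchronicity, all at the transition state.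

The last comparison takes the level of the geometries: the barrier in electronic energy above the separated molecules at B3LYP-D3(BJ)/def2-SVP in the gas phase on the endo path, 2.7 kcal/mol, is higher than that on the exo path, 1.5 kcal/mol.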